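`Cl[C:3]1=[CH:2]C[CH:9]=[CH:1]1.CC(=O)OC[CH:7]=[O:8]`

Only the group on C7 of the aldehyde differs between the two reactions: acetoxymethyl in `CC(=O)OCC=O`, difluoromethyl in `O=CC(F)F`. The partner in both is the diene `ClC1=CCC=C1`.

For the acetoxymethyl member the reaction is drawn as `Cl[C:3]1=[CH:2]C[CH:9]=[CH:1]1.CC(=O)OC[CH:7]=[O:8]>>CC(=O)OC[C@@H:7]1[C@@H:2]2C[C@@H:9]([CH:1]=[C:3]2Cl)[O:8]1`. C2-C7 forms, C9-O8 forms, C7-O8 drops to a single bond, C2-C3 drops to a single bond, C1-C9 drops to a single bond, and C3-C1 rises to a double bond. The difluoromethyl member is drawn with the same labels and the same changes. The varied group sits directly on C7, an atom that gains a bond.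

What does this one change do to the barrier? Unless something else is named, an energy here is an electronic energy at ωB97M-V/def2-TZVP on geometries from B3LYP-D3(BJ)/def2-SVP in the gas phase and a barrier is counted from the separated molecules. In the calculation, from the difluoromethyl member to the acetoxymethyl member the barrier in electronic energy above the separated molecules at ωB97M-V/def2-TZVP//B3LYP-D3(BJ)/def2-SVP in the gas phase goes up by 4.9 kcal/mol, from 13.4 kcal/mol to 18.3 kcal/mol.

What do the two transition states look like? In the acetoxymethyl member the reacting atoms form a ring of six atoms, exo; in the difluoromethyl member they form a ring of six atoms, exo. For the bonds in that ring, by bond order is meant the Wiberg bond order in the IAO basis, at B3LYP-D3(BJ)/def2-SVP.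

The group stands on C7. The bond to ask about next is C2-C7, with C9-O8 at the other end of the aldehyde. Which of the two has come further in each member? At the transition state of the acetoxymethyl member, C2-C7 is further along than C9-O8, and at the transition state of the difluoromethyl member, C2-C7 is further along than C9-O8. How far has each bond come, then, as a share of its whole change? The two members are about the same in the mean share of their change in bond order that the two forming bonds have made, the share of its change in bond order that C2-C7 has made and the share of its change in bond order that C9-O8 has made, all at the transition state.

How evenly do the two new bonds change? Set side by side, the synchronicity at the transition state of the difluoromethyl member, 0.69, is smaller than that at the transition state of the acetoxymethyl member, 0.75. And where on the path does the saddle point stand? Along the computed path, the transition state is central in both members.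

Where does the step end? The products are `CC(=O)OC[C@H]1O[C@@H]2C=C(Cl)[C@H]1C2` and `FC(F)[C@@H]1O[C@H]2C=C(Cl)[C@@H]1C2`. As computed, the reaction energy in electronic energy between the separate, relaxed molecules of the two sides at ωB97M-V/def2-TZVP//B3LYP-D3(BJ)/def2-SVP in the gas phase for the difluoromethyl member, -18.7 kcal/mol, is lower than that for the acetoxymethyl member, -14.1 kcal/mol.

One pair of barriers remains, taken on the optimised geometries themselves. Here the barrier in electronic energy above the separated molecules at B3LYP-D3(BJ)/def2-SVP in the gas phase for the acetoxymethyl member, 14.0 kcal/mol, is higher than that for the difluoromethyl member, 7.7 kcal/mol.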